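In `N#Cc1ccc([N:3]=[N+:9]=[N-:7])cc1.N#C[C:4](C#N)=[CH2:1]>>N#Cc1ccc([N:3]2[N:9]=[N:7][C:4](C#N)(C#N)[CH2:1]2)cc1` two bonds have to be made, N3-C1 and N7-C4. No bond breaks outright in the drawing, and C1-C4 and N3-N9 each drop to a single bond. C4 carries both cyano groups and C1 is the methylene end of the alkene. N3 is the azide nitrogen attached to the benzene ring, and N7 is the terminal azide nitrogen. The product holds a five-membered ring, and the cyano group on the benzene ring stands apart from the reacting atoms on both sides of the drawing.

The step drawn here, read from left to right, is a 1,3-dipolar cycloaddition of an azide to an alkene.

Where do the structures come from? The saddle point and the minima on both sides were optimised at B3LYP-D3(BJ)/def2-SVP. Every other level here is a single point on those same structures.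

That leaves three questions. How high is the climb to the saddle point at the geometry's own level? What do the other levels give for that one saddle point? By how much does each of them differ from the geometry's own barrier?

Start with the geometry's own level. For everything that comes next, unless the sentence names something else, read every energy as electronic energy at B3LYP-D3(BJ)/def2-SVP in the gas phase and every barrier as measured from the separated molecules. The calculation arrives at a 12.3 kcal/mol barrier in electronic energy above the separated molecules at B3LYP-D3(BJ)/def2-SVP in the gas phase for this step.

Now the single points on the same saddle point. They begin with an 18.3 kcal/mol barrier in electronic energy above the separated molecules at B3LYP/6-31G(d)//B3LYP-D3(BJ)/def2-SVP in the gas phase. Next in line stands an 11.2 kcal/mol barrier in electronic energy above the separated molecules at PBE0-D3(BJ)/def2-SVP//B3LYP-D3(BJ)/def2-SVP in the gas phase. The remaining level gives a 15.1 kcal/mol barrier in electronic energy above the separated molecules at ωB97X-D/def2-SVP//B3LYP-D3(BJ)/def2-SVP in the gas phase.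

What of the product side of the step? The geometry's own level has a reaction energy of -15.8 kcal/mol in electronic energy between the separate, relaxed molecules of the two sides at B3LYP-D3(BJ)/def2-SVP in the gas phase. The single points begin with a reaction energy of -10.6 kcal/mol in electronic energy between the separate, relaxed molecules of the two sides at B3LYP/6-31G(d)//B3LYP-D3(BJ)/def2-SVP in the gas phase. The next entry is a reaction energy of -23.3 kcal/mol in electronic energy between the separate, relaxed molecules of the two sides at PBE0-D3(BJ)/def2-SVP//B3LYP-D3(BJ)/def2-SVP in the gas phase. The last of them gives a reaction energy of -22.4 kcal/mol in electronic energy between the separate, relaxed molecules of the two sides at ωB97X-D/def2-SVP//B3LYP-D3(BJ)/def2-SVP in the gas phase.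

How far does each single point stand from the geometry's own barrier? Taking the levels in the same order, going from B3LYP-D3(BJ)/def2-SVP to B3LYP/6-31G(d)//B3LYP-D3(BJ)/def2-SVP, in electronic energy in the gas phase, raises the barrier, counted from the separated molecules, by 6.0 kcal/mol. For the second level, going from B3LYP-D3(BJ)/def2-SVP to PBE0-D3(BJ)/def2-SVP//B3LYP-D3(BJ)/def2-SVP, in electronic energy in the gas phase, lowers the barrier, counted from the separated molecules, by 1.1 kcal/mol. For the third, going from B3LYP-D3(BJ)/def2-SVP to ωB97X-D/def2-SVP//B3LYP-D3(BJ)/def2-SVP, in electronic energy in the gas phase, raises the barrier, counted from the separated molecules, by 2.8 kcal/mol.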